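Start with what you can read off the drawing, and ask which groups sit on or next to the reacting atoms: `COC(=O)c1cccc([C:8]#[N+:6][S-:2])c1.Br[C:4]#[CH:1]>>COC(=O)c1cccc(-[c:8]2[n:6][s:2][cH:1][c:4]2Br)c1`. As drawn, from left to right, this step is a 1,3-dipolar cycloaddition of a nitrile sulfide to an alkyne.

Take the left-hand molecule. Its reacting end is a chain of three atoms: C8, N6 and S2. C8 and N6 are joined by a triple bond, N6 bears a formal positive charge, and S2 bears a formal negative charge. S2 is the end of the chain and is bonded to N6 alone. What sits on C8? A benzene ring, and nothing else. And what does that ring carry? You find a methyl ester group in the meta position, with one ring carbon between its point of attachment and the carbon that holds C8. Both ring carbons flanking that attachment bear hydrogen. N6 and S2 carry no substituent at all.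

Now the right-hand molecule. It has two carbons, C4 and C1, joined by a triple bond. C4 bears a bromine atom and C1 bears a hydrogen atom, and the two ends of this alkyne differ in just that way. The chain of three atoms also has two different ends, a carbon at one and a sulfur at the other. Which end meets which? Compare the labels on the two sides of the arrow. C8 bonds to C4, the carbon with the bromine, and S2 bonds to C1, the carbon with the hydrogen. Those are the two bonds that form, and as drawn none breaks. What is new in the product? It has a ring of five atoms, made of C8, N6, S2, C1 and C4, in which C8-N6 and C4-C1 are now ring bonds; C8 holds the benzene ring with its ester group, C4 the bromine and C1 the hydrogen, and the formal charges are gone.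

B3LYP-D3(BJ)/def2-SVP for energies, geometries and harmonic frequencies alike, ideal gases at 298.15 K and 1 atm each; in this class two molecules meet at the saddle point, and barriers count from the separated molecules. A Gibbs free energy of activation adds to the electronic barrier the changes in zero-point energy, thermal enthalpy and, times minus the temperature, entropy. The barrier goes from 7.3 kcal/mol in electronic energy to 18.2 kcal/mol in free energy: by +10.9 kcal/mol. The entropy term alone comes to +10.8 kcal/mol: at the saddle point two molecules move as one unit, and free motion has turned into vibration. 337 reactions of the class are counted: their median correction is +12.0 kcal/mol, and four of five run from +10.6 kcal/mol to +13.8 kcal/mol; here it lies inside that range. Among these reactions a correction of +12.0 kcal/mol brought the electronic barrier to the one in free energy, within a margin of 1.8 kcal/mol, in at least four cases in five. 7.3 kcal/mol plus 12.0 kcal/mol makes 19.3 kcal/mol; computed: 18.2 kcal/mol; the gap, 1.1 kcal/mol, lies inside the margin.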